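`O=[C:4]=[CH:7]F.COC[CH:3]=[O:5]`

Notes to self, straight from the structures. C7 is the end carbon of the ketene: it carries one fluorine and one hydrogen and is double-bonded to C4. C4 is the central carbon, with a terminal oxygen double-bonded on its other side and no further substituent. That makes `O=[C:4]=[CH:7]F` fluoroketene, plain `O=C=CF`.

C3 is the carbonyl carbon of the aldehyde and O5 is its oxygen. C3 carries one hydrogen and a methoxymethyl group: a methylene directly on C3, then the ether oxygen, then a methyl. That makes `COC[CH:3]=[O:5]` methoxyacetaldehyde, plain `COCC=O`.

So the fluorine stands directly on a reacting carbon, and the ether oxygen stands two bonds away from one.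

Now the reaction, `O=[C:4]=[CH:7]F.COC[CH:3]=[O:5]>>COC[C@@H:3]1[C@@H:7](F)[C:4](=O)[O:5]1`. Two bonds form: C7-C3 forms between the ketene end carbon and the carbonyl carbon, and C4-O5 forms between the central ketene carbon and the aldehyde oxygen. C7-C4 drops to a single bond, and C3-O5 drops to a single bond. No atom is lost, so the product holds every atom of both molecules.

The product is `COC[C@H]1OC(=O)[C@@H]1F`, labelled `COC[C@@H:3]1[C@@H:7](F)[C:4](=O)[O:5]1`. It has a four-membered ring and is a cyclic ester. Going round the ring: C3, O5, C4, C7, and back to C3. C4 keeps its terminal oxygen, now the lactone carbonyl oxygen. C7 keeps its fluorine and hydrogen and is now a ring carbon between C4 and C3. C3 keeps its hydrogen and the methoxymethyl group, and is bonded to the ring oxygen O5. The fluorine and the methoxymethyl group therefore stand on neighbouring ring carbons, and the product is drawn with a defined configuration at both C3 and C7.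

A card of this reaction's class is counted over 30 reactions that we have computed ourselves, each with a path that joins its two ends; each is, as drawn, a [2+2] cycloaddition of a ketene with a carbonyl compound to a beta-lactone; all of them pair a monosubstituted ketene with an aliphatic aldehyde, come from parent structures in which the group on the ketene's end carbon and the group on the aldehyde's carbonyl carbon are varied, and have 7 to 9 non-hydrogen atoms in all. A barrier counts from the separated molecules; all energies are electronic, at ωB97M-V/def2-TZVP//B3LYP-D3(BJ)/def2-SVP in the gas phase. From 11.7 kcal/mol to 23.1 kcal/mol run the middle eight tenths of the card's barriers; the median of all is 18.2 kcal/mol. How far such an estimate carries, the members show: left out in turn and given the median of the others, they are missed by 3.0 kcal/mol on the mean; for 50% of them the estimate lies within two kcal/mol. Left out in its turn, this reaction is given 18.3 kcal/mol. Computed for this reaction itself, the barrier is 11.0 kcal/mol. That lies under the lower end of the span of the card's middle eight tenths. The estimate is 7.3 kcal/mol too high; this miss is larger than the card's mean error, 3.0 kcal/mol. At the saddle point, for C7-C3 eight of ten of the card's reactions have 2.32 Å to 2.46 Å, the card estimates 2.39 Å, and the calculation gives 2.43 Å; for C4-O5 eight of ten of the card's reactions have 1.59 Å to 1.80 Å, the card estimates 1.73 Å, and the calculation gives 1.80 Å. The saddle point is early, judged by how far the bond changes have come.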